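Around the reacting atoms of `COC(=O)[c:2]1nc[cH:8][n:9][n:3]1.c1cncc([C:6]#[CH:5])c1>>COC(=O)[c:2]1nc[cH:8][cH:5][c:6]1-c1cccnc1.[N:9]#[N:3]`, the drawing shows a methyl ester group on C2 and a pyridine ring on C6. In the triazine, C2 also carries N3 and the ring's unlabelled nitrogen, whereas C8 carries a hydrogen, N9 and an unlabelled ring carbon; at the far end of the alkyne, C5 carries a hydrogen. As drawn, from left to right, this step is a Diels-Alder reaction of a triazine or pyridazine with an alkyne in which dinitrogen leaves in the same kinetic step. From the saddle point the path followed at this level leads down to the aromatic ring and dinitrogen and passes the bicyclic adduct's geometry without stopping at a minimum. The six-membered ring of `COC(=O)[c:2]1nc[cH:8][n:9][n:3]1` holds three nitrogens: N3 and N9 are bonded to each other, and the third stands between C2 and the unlabelled ring carbon. The atoms C2, N3, N9 and C8 make up an unbroken chain in this ring, with C2 and C8 at its ends. The alkyne `[CH:5]#[C:6]c1cccnc1` contributes the two carbons of its triple bond, C6-C5. Two bonds form between the molecules: C2-C6 and C8-C5. Two bonds break in the triazine: C2-N3 and N9-C8. N3-N9, a ring bond in the triazine, is the triple bond of `N#N`. The new ring of `COC(=O)[c:2]1nc[cH:8][cH:5][c:6]1-c1cccnc1` is a pyridine in which C6-C5 stands as a ring bond, and the ester group and the pyridine ring now sit on the neighbouring ring carbons C2 and C6, while C5 and C8 each bear one hydrogen. Measured from the separated molecules, the two barriers share one level, B3LYP-D3(BJ)/def2-SVP, which also gave geometries and harmonic frequencies; each gas counts as ideal, 1 atm, 298.15 K; in this class two molecules meet at the saddle point. Zero-point energy, thermal enthalpy and entropy all change on the way up; the first two changes, and minus the temperature times the third, make the electronic barrier a free energy of activation. The electronic barrier of this step, 13.3 kcal/mol, becomes 27.9 kcal/mol in free energy: the correction amounts to +14.6 kcal/mol. Taken alone the entropy term amounts to +14.5 kcal/mol; joining two freely moving molecules into one unit at the saddle point trades translation and rotation for vibration. 40 steps counted for the class: a median correction of +13.8 kcal/mol, four in five between +12.2 kcal/mol and +14.7 kcal/mol; this step's correction lies inside that range. For a further step of the class: its electronic barrier plus 13.8 kcal/mol, margin 1.6 kcal/mol: enough in at least four of five counted steps. This step's own sum, 27.1 kcal/mol, misses the computed 27.9 kcal/mol by 0.8 kcal/mol: inside the margin. On the same geometries the more reliable ωB97M-V/def2-TZVP gives this step an electronic barrier of 20.8 kcal/mol.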